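As drawn in `COC(=O)c1ccc([CH2:6][C:9]Cl)cc1>>COC(=O)c1ccc(/[CH:6]=[CH:9]/Cl)cc1`, a chlorine atom sits directly on C9, and C6 stands next to it, between C9 and a benzene ring. The step drawn here, read from left to right, is a 1,2-shift of hydrogen in a singlet carbene.

The reactant is a neutral molecule built on that six-membered ring, which carries two substituents in a para relationship. One is a methyl ester group; the other is a two-carbon chain joined to the ring through C6. C6 is a methylene carbon: it bears the ring, C9, H6 and a second hydrogen that has no label. C9 is the carbene centre. It is bonded to C6 and to chlorine and to nothing else, and it carries no hydrogen. Neither carbon bears a formal charge as drawn. The ester group stands on the ring carbon opposite the chain, so none of its atoms is attached to a reacting atom.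

The change is confined to C6, C9 and H6. The H6-C6 bond breaks. The H6-C9 bond forms, so H6 passes from one carbon to its neighbour. C6-C9 rises to a double bond. The carbon-chlorine bond, the bond joining C6 to the ring, the second hydrogen on C6 and the whole ester group appear unchanged on both sides of the arrow.

What is new in the product is the double bond between the two carbons: C6 now bears the ring and one hydrogen, C9 bears chlorine and the former H6, and the ring and the chlorine stand trans across that double bond as drawn.

Both barriers are electronic energies in the gas phase, counted from the reactant at its lowest located minimum, on geometries from B3LYP-D3(BJ)/def2-SVP. 9.0 kcal/mol at B3LYP-D3(BJ)/def2-SVP, 9.5 kcal/mol at B3LYP-D3(BJ)/def2-TZVP: this step's barrier moves by +0.5 kcal/mol between the two. For that change the class's median is +1.0 kcal/mol over 117 steps computed alike; eight of ten lie between +0.3 kcal/mol and +1.8 kcal/mol; this step lies inside that span. What to allow for on a next step of this class computed alike: 0.8 kcal/mol around the barrier at B3LYP-D3(BJ)/def2-SVP with the class's median added, as in eight of ten or more of these steps. On this step itself 9.0 kcal/mol with the median added gives 10.0 kcal/mol, 0.5 kcal/mol from the 9.5 kcal/mol at B3LYP-D3(BJ)/def2-TZVP: within that allowance; without the median added the miss is 0.5 kcal/mol; this step is itself among the 117 steps counted.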